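`C[Si](C)(C)C/[C:9](=[N:2]\C)[C:6](C)=[N+:8]=[N-:4]>>C[Si](C)(C)C[c:9]1[n:2](C)[n:4][n:8][c:6]1C`

`COC/[C:9](=[N:2]\C)[C:6](C)=[N+:8]=[N-:4]>>COC[c:9]1[n:2](C)[n:4][n:8][c:6]1C`

The two reactions drawn here belong to one class: read from left to right, each is a ring closure of an alpha-diazoimine to a 1,2,3-triazole.

The single change between the two structures is the group on C9: the (trimethylsilyl)methyl member carries a methylene bonded to a trimethylsilyl group there, and the methoxymethyl member carries a methylene bonded to the oxygen of a methoxy group. Each reactant is an open-chain alpha-diazoimine. Its imine unit is the double bond N2-C9, with a methyl group on N2. C9 is bonded to C6, the diazo carbon, which bears a methyl group of its own and is joined through N8 to the terminal nitrogen N4; N8 carries the formal positive charge and N4 the formal negative charge. In both reactions one new bond forms, N2-N4, between the imine nitrogen and the terminal diazo nitrogen, and no bond breaks. This closure joins C9, N2, N4, N8 and C6 into a five-membered ring. N2-C9 and C6-N8 drop to single bonds, and C9-C6 gains double-bond character. The varied group stands next to N2, one end of the new bond, on the ring atom C9. Each product is a neutral triazole with methyl groups on N2 and C6 and the varied group on C9.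

The energies in both media rest on the geometries optimised in the gas phase; the zero of both barriers is the reactant at its lowest located minimum; two barriers that lie 1.0 kcal/mol or less apart count as too close to call; the barriers are told in electronic energy, all of them at B3LYP-D3(BJ)/def2-SVP. The barriers in the gas phase are 8.6 kcal/mol for the (trimethylsilyl)methyl member and 7.2 kcal/mol for the methoxymethyl member, a gap of 1.4 kcal/mol with the methoxymethyl member as the lower. In a conductor-like polarizable continuum model of toluene the calculation gives 8.5 kcal/mol for the (trimethylsilyl)methyl member and 7.4 kcal/mol for the methoxymethyl member; between the two lies a gap of 1.1 kcal/mol, the methoxymethyl member being the lower. From the gas phase to the conductor-like model of toluene the (trimethylsilyl)methyl member's barrier moves by -0.1 kcal/mol and the methoxymethyl member's by +0.2 kcal/mol; the gap between the two, counted as the methoxymethyl member's barrier less the (trimethylsilyl)methyl member's, changes from -1.4 kcal/mol to -1.1 kcal/mol, by 0.3 kcal/mol. Taking the counted pairs of the class together, 31 pairs of 31 reactions, a gap moves by 0.3 kcal/mol in the median where a barrier moves by 0.3 kcal/mol (sizes alone), and by 0.5 kcal/mol or less in eight pairs of ten; of the 18 pairs whose gap is called in the gas phase, the order is kept in the conductor-like model of toluene by 17, turned round by none and too close to call for 1; this pair is one of those counted. Turning to a further pair of the class, the gap in the conductor-like model of toluene is usually found within 0.5 kcal/mol of the gap in the gas phase; the barriers themselves move no further in this class: 0.3 kcal/mol in the median against 0.3 kcal/mol; the 0.5 kcal/mol comes from the spread of the gaps' moves and holds nothing of the error of the continuum model. This pair's own move of the gap, 0.3 kcal/mol, lies within the 0.5 kcal/mol of eight in ten; the pair's order holds: the methoxymethyl member has the lower barrier in the gas phase and in the conductor-like model of toluene.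

How often such an estimate holds was counted on some computed cases of the class; for further cases it may hold less often.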